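`Fc1c(F)c(F)c(/[CH:4]=[O+:2]/[BH3-:1])c(F)c1F`

Notes to self on this step. H1-C4 has to form and B1-H1 has to break: those are the two bonds drawn as made and lost, and the rest of the reading starts from them.

The reaction as drawn is `Fc1c(F)c(F)c(/[CH:4]=[O+:2]/[BH3-:1])c(F)c1F>>Fc1c(F)c(F)c([CH2:4][O:2][BH2:1])c(F)c1F`. The step drawn here, read from left to right, is a hydride shift from boron to carbon in the Lewis adduct of a borane and a carbonyl compound.

Left side, atom by atom. C4 carries one hydrogen of its own and a benzene ring, and it is double-bonded to O2. All five ring positions other than the one joined to C4 carry fluorine. O2 has a formal plus charge and is bonded to B1. B1 has a formal minus charge and three hydrogens, and H1 is one of those three.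

Right side, same walk. C4 now carries two hydrogens, the former H1 and the one it had, along with the ring and O2. C4-O2 drops to a single bond. B1 keeps two hydrogens and stays on O2. Both formal charges are gone. No bond of the ring is drawn as changing. H1 is the one atom that changes partner, and C4 and B1 are both bonded to O2 on each side of the arrow, so H1 travels between two atoms that share a neighbour.

That much comes from the drawing. The drawing says nothing on energy, so the height of the climb and the place of the transition state are still open, and for those I go to the calculation.

Conventions for everything below: unless something else is named, an energy here is an electronic energy at B3LYP-D3(BJ)/def2-SVP in the gas phase, and a barrier is counted from the minimum at the reactant end of the path. And for the bonds, the bond orders are of Wiberg's kind, in the IAO basis.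

Now along the path, watching B1-H1 and H1-C4: 2% into the stretch of the path in which the bonds change, the electronic energy at B3LYP-D3(BJ)/def2-SVP in the gas phase stands at 15.1 kcal/mol above the minimum at the reactant end of the path; H1-C4 is 2.17 Å long (bond order 0.04), B1-H1 is 1.24 Å long (0.91).

Where does the transition state lie? The transition state lies at 15% of the stretch of the path in which the bonds change.

How high is the path at that point? The calculation gives a barrier in electronic energy above the minimum at the reactant end of the path at B3LYP-D3(BJ)/def2-SVP in the gas phase that comes to 15.4 kcal/mol. Right beside it stands a barrier in electronic energy above the minimum at the reactant end of the path at ωB97M-V/def2-TZVP//B3LYP-D3(BJ)/def2-SVP in the gas phase that comes to 13.4 kcal/mol.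

How far have the bonds changed at the transition state? The two forming and breaking bonds have made 12% of their change in bond order at the transition state, on average: by that measure (under 40% early, over 60% late) it is early; where it lies on the way, in per cent of the stretch, is another measure.

The path runs in one stage.

Back to B1, H1 and C4 once more: 100% into the stretch of the path in which the bonds change, the electronic energy at B3LYP-D3(BJ)/def2-SVP in the gas phase stands at 12.0 kcal/mol below the minimum at the reactant end of the path; H1-C4 is 1.12 Å long (bond order 0.87), B1-H1 is 2.03 Å long (0.04).

At 100% of that stretch the path is not yet at its end: the energy there lies 26.6 kcal/mol above the minimum at the product end of the path. Across the step there is a reaction energy in electronic energy between the minima at the two ends of the path at B3LYP-D3(BJ)/def2-SVP in the gas phase that comes to -38.6 kcal/mol.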